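`[CH3:6][OH:9].c1ccc([C:3](C2CC2)=[O:4])cc1`

The drawn structures put a phenyl ring and a cyclopropyl ring on C3, the carbonyl carbon of the ketone `O=C(c1ccccc1)C1CC1`, and its partner `[CH3:6][OH:9]` has H6 on C6 and H9 on O9. The step as drawn is `[CH3:6][OH:9].c1ccc([C:3](C2CC2)=[O:4])cc1>>[CH2:6]=[O:9].c1ccc([C@H:3](C2CC2)[OH:4])cc1`. As drawn, from left to right, this step is an uncatalysed transfer of two hydrogens from an alcohol to a carbonyl group. H6-C3 and H9-O4 form, H6-C6 and O9-H9 break, C6-O9 rises to a double bond and C3-O4 drops to a single bond.

From these structures the forecaster reasoned that one cyclic arrangement would carry both hydrogens. With no metal or acid at the carbonyl, the step would have to pay for stretching two bonds to hydrogen at once. It would also have to pay for building charge separation in the ring. The forecaster reasoned that the phenyl and cyclopropyl groups would feed electron density into the carbonyl and make C3 less electrophilic. The forecaster concluded that all of this would add to the height of the barrier. The forecaster thought that taking two hydrogens from the simple alcohol would cost energy. It reasoned that giving them to the ketone would return less of it, because conjugation should stabilise the ketone more than the new alcohol. It expected formaldehyde to have no such stabilisation to offset the difference. It concluded that the two sides would end with a net cost.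

The question now is how high the saddle point lies. The level is ωB97M-V/def2-TZVP//B3LYP-D3(BJ)/def2-SVP in the gas phase and the energies are given in electronic energy, unless something else is named; a barrier is counted from the separated molecules. The calculation gives a 34.0 kcal/mol barrier in electronic energy above the separated molecules at ωB97M-V/def2-TZVP//B3LYP-D3(BJ)/def2-SVP in the gas phase. The blind forecast of 40.0 kcal/mol for the barrier in electronic energy above the separated molecules at ωB97M-V/def2-TZVP//B3LYP-D3(BJ)/def2-SVP in the gas phase lies 6.0 kcal/mol over the calculated value.

A step with two partners has a second starting point, the complex that they form. For that zero the path shows a 41.2 kcal/mol barrier in electronic energy above the complex of the two partners at ωB97M-V/def2-TZVP//B3LYP-D3(BJ)/def2-SVP in the gas phase. The gap between the two zeros also appears on the energy surface of the geometry optimisation. Counted from the complex of the two partners the barrier in electronic energy at B3LYP-D3(BJ)/def2-SVP in the gas phase is 11.8 kcal/mol higher than counted from the separated molecules. Keep basis-set superposition in mind: with a double-zeta basis, partners that sit close use each other's basis functions, so the complex and the saddle point both come out a few kcal/mol too low relative to the separated molecules.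

The same geometries can also be carried through other levels. The barrier in electronic energy above the separated molecules in the gas phase, always with the saddle point and the minima on both sides as optimised at B3LYP-D3(BJ)/def2-SVP, comes to 25.3 kcal/mol at B3LYP-D3(BJ)/def2-SVP, 30.7 kcal/mol at B3LYP-D3(BJ)/def2-TZVP, 32.3 kcal/mol at M06-2X/6-31G(d), 28.9 kcal/mol at ωB97X-D/def2-SVP and 34.0 kcal/mol at ωB97M-V/def2-TZVP. Going from B3LYP-D3(BJ)/def2-SVP to B3LYP-D3(BJ)/def2-TZVP//B3LYP-D3(BJ)/def2-SVP, in electronic energy in the gas phase, raises the barrier, counted from the separated molecules, by 5.4 kcal/mol. Going from B3LYP-D3(BJ)/def2-SVP to ωB97X-D/def2-SVP//B3LYP-D3(BJ)/def2-SVP, in electronic energy in the gas phase, raises the barrier, counted from the separated molecules, by 3.6 kcal/mol. Going from B3LYP-D3(BJ)/def2-SVP to M06-2X/6-31G(d)//B3LYP-D3(BJ)/def2-SVP, in electronic energy in the gas phase, raises the barrier, counted from the separated molecules, by 7.0 kcal/mol.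

What remains is where the step leads. The path closes with a reaction energy of 17.0 kcal/mol in electronic energy between the minima at the two ends of the path at B3LYP-D3(BJ)/def2-SVP in the gas phase. Its refined energies show a reaction energy of 14.2 kcal/mol in electronic energy between the minima at the two ends of the path at ωB97M-V/def2-TZVP//B3LYP-D3(BJ)/def2-SVP in the gas phase. The two sides show a reaction energy of 12.3 kcal/mol in electronic energy between the separate, relaxed molecules of the two sides at ωB97M-V/def2-TZVP//B3LYP-D3(BJ)/def2-SVP in the gas phase. The blind forecast of 8.0 kcal/mol for the reaction energy in electronic energy between the separate, relaxed molecules of the two sides at ωB97M-V/def2-TZVP//B3LYP-D3(BJ)/def2-SVP in the gas phase lies 4.3 kcal/mol under the calculated value.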